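In the step `C[C:1](=[CH2:8])[NH2:5].C/[N:4]=[CH:2]/O>>[H]/[N:5]=[C:1](\C)[CH2:8][CH:2](O)[NH:4]C`, the enamine carbon C1 carries a methyl group and the amino nitrogen N5, which holds H5, and its doubly bonded neighbour C8 is a methylene end; in the partner molecule, the imine carbon C2 carries a hydroxyl group and one hydrogen, and the imine nitrogen N4 carries a methyl group. In this step, as in every member of its class, a carbon-carbon bond forms, a hydrogen-nitrogen bond forms, a hydrogen-nitrogen bond breaks, a carbon-nitrogen single bond becomes a double bond, a carbon-carbon double bond becomes a single bond and a carbon-nitrogen double bond becomes a single bond; the members are steps that start from two molecules, all from a public data set and recomputed here. The class takes in which changing bonds share an atom and leaves out all else in a structure; in size the members go up to 10 non-hydrogen atoms. The methylene end C8 of the enamine `[CH2:8]=[C:1](C)[NH2:5]` bonds to the imine carbon C2 of `C/[N:4]=[CH:2]/O`: C2-C8 forms as the new carbon-carbon bond. H5 passes from the amino nitrogen to the imine nitrogen: N5-H5 breaks and N4-H5 forms. C1-C8 drops to a single bond, C1-N5 rises to a double bond, and C2-N4 drops to a single bond. At the saddle point the reacting atoms form a ring of six atoms: C1, C8, C2, N4, H5 and N5. New in the open-chain product `[H]/[N:5]=[C:1](\C)[CH2:8][CH:2](O)[NH:4]C` are the carbon-carbon link between the two molecules, an imine group at C1, and a secondary amine nitrogen N4 on C2, which also bears the hydroxyl group. Gas phase, electronic energies, barriers from the separated molecules; the geometries come from B3LYP-D3(BJ)/def2-SVP. This step's barrier is 24.7 kcal/mol at B3LYP/def2-SVP and 18.0 kcal/mol at B3LYP-D3(BJ)/def2-SVP: it moves by -6.7 kcal/mol. The class's own record, 34 steps computed alike: a median move of -7.0 kcal/mol, eight of ten from -7.8 kcal/mol to -5.3 kcal/mol: this step lies inside that span. What carries over to a next step computed alike is the barrier at B3LYP/def2-SVP plus the class's median, with an allowance of 1.7 kcal/mol, as an estimate of the barrier at B3LYP-D3(BJ)/def2-SVP: it held in eight of ten or more of these steps. Taken as it is, this step's barrier at B3LYP/def2-SVP misses the one at B3LYP-D3(BJ)/def2-SVP by 6.7 kcal/mol; the sum with the median, 17.7 kcal/mol, is 0.3 kcal/mol off, within the allowance. The 34 steps counted include this step.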